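Which bonds have to be made and which broken, and between which labelled atoms, in `C/[N:1]=[C:8](\c1ccc(C(F)F)cc1)[N:7]=[N+:3]=[N-:4]>>C[n:1]1[c:8](-c2ccc(C(F)F)cc2)[n:7][n:3][n:4]1`?

As drawn, from left to right, this step is an azide-tetrazole ring closure.

Let us read the drawing patiently. It shows one new bond, N1-N4, and no bond gone. That new bond joins the terminal nitrogen of the azide to the nitrogen that carries the methyl group.

On the left stands an open-chain molecule with C8 at its centre. C8 has a double bond to N1 and a single bond to N7. N1 bears the methyl group. C8 also bears a phenyl ring, and that ring has a difluoromethyl group at the position opposite its link to C8. N7 begins the azide, the chain of three nitrogens N7, N3 and N4. This chain is drawn with a double bond on each side of N3, a formal positive charge on N3 and a formal negative charge on N4.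

On the right stands a tetrazole, a five-membered ring of four nitrogens and one carbon, drawn with no formal charges. Its ring runs N1, C8, N7, N3, N4 and back to N1. In a Kekulé drawing of this ring, N1-C8 and N7-N3 each drop to a single bond and C8-N7 rises to a double bond. N1 then has three single bonds: to the methyl carbon, to C8 and to N4.

By reaction energy is meant the difference between the reactant and the product, each at its lowest located minimum; the comparison is of electronic energies in the gas phase; the two levels differ in how the energy is computed, not in the structures: the geometries are those of B3LYP-D3(BJ)/def2-SVP.

The reaction energy of this step is -17.6 kcal/mol at B3LYP/def2-SVP, -17.9 kcal/mol at B3LYP-D3(BJ)/def2-SVP, a shift of -0.3 kcal/mol.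

Within the class, over 401 counted steps, the shift has a median of -0.8 kcal/mol, eight of ten from -1.2 kcal/mol to -0.3 kcal/mol; among those counted, this step lies at the upper end of that span.

For a further step of this class, the class's rule gives that step's reaction energy at B3LYP-D3(BJ)/def2-SVP as the one at B3LYP/def2-SVP less 0.8 kcal/mol, give or take 0.5 kcal/mol, as far as that span reaches from the median; the margin tells how well the one level can stand in for the other in this class, not how accurate either is.

On this step: -17.6 kcal/mol less 0.8 kcal/mol gives -18.4 kcal/mol; at B3LYP-D3(BJ)/def2-SVP the calculation gives -17.9 kcal/mol; the difference, 0.5 kcal/mol, is inside the margin.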